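`Fc1cc(F)cc([C:4]2=[CH:5][CH2:6][CH2:7]2)c1>>Fc1cc(F)cc([C:4]([CH:5]=[CH2:6])=[CH2:7])c1`

`O=C(C(F)(F)F)[C:4]1=[CH:5][CH2:6][CH2:7]1>>O=C(C(F)(F)F)[C:4]([CH:5]=[CH2:6])=[CH2:7]`

The pair shown is made of two reactions of a single class: each time, from left to right as drawn, an electrocyclic ring opening of a cyclobutene.

The single change between the two structures is the group on C4: a 3,5-difluorophenyl ring in the 3,5-difluorophenyl member, a trifluoroacetyl group in the trifluoroacetyl member. On the left-hand side of each reaction stands a cyclobutene, a four-membered carbon ring of C4, C5, C6 and C7, with its double bond between C4 and C5 and with C6 and C7 as its two methylene carbons. On the right-hand side stands an open chain: C7 is a methylene end on C4, and C6 is a methylene end on C5. The C6-C7 bond breaks. C4-C7 rises to a double bond, C5-C6 rises to a double bond, and C4-C5 drops to a single bond. C4 is thus an atom whose bonds change, and the group sits directly on it on each side, next to C5 and C7. In the 3,5-difluorophenyl member, a ring carbon is bound to C4, and the two fluorines stand further off on that ring. In the trifluoroacetyl member, the carbonyl carbon is bound to C4, and the three fluorines stand further off, on the carbon beyond it.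

The same structures, those optimised in the gas phase, are used in both media; lower means more negative or less positive, and a lower member is named only where the two differ by more than 1.0 kcal/mol; one definition serves both members: right-hand side less left-hand side, taken between the reactant and the product, each at its lowest located minimum; the reaction energies compared are electronic ones, from the single level B3LYP-D3(BJ)/def2-SVP.

The 3,5-difluorophenyl member's reaction energy in the gas phase amounts to -5.7 kcal/mol, the trifluoroacetyl member's to -4.3 kcal/mol, so that the 3,5-difluorophenyl member lies 1.4 kcal/mol lower.

The 3,5-difluorophenyl member has a reaction energy of -6.0 kcal/mol in a conductor-like polarizable continuum model of acetonitrile, the trifluoroacetyl member one of -3.9 kcal/mol; the 3,5-difluorophenyl member's reaction energy is the lower of the two, by 2.1 kcal/mol.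

Run the trifluoroacetyl member's reaction forwards and the 3,5-difluorophenyl member's backwards, on paper: the energy of that exchange is the trifluoroacetyl member's reaction energy less the 3,5-difluorophenyl member's.

Between the gas phase and the conductor-like model of acetonitrile the shifts in reaction energy are -0.3 kcal/mol for the 3,5-difluorophenyl member, +0.4 kcal/mol for the trifluoroacetyl member; with its sign, the difference is +1.4 kcal/mol before and +2.1 kcal/mol after the change, 0.7 kcal/mol apart.

For 177 counted pairs from 120 reactions of the class, 0.3 kcal/mol is the median size of a difference's change, 0.6 kcal/mol that of a reaction energy's shift; in eight pairs out of ten the change is 0.7 kcal/mol or less; a lower member is named in the gas phase in 114 pairs; in the conductor-like model of acetonitrile that member stays lower in 107, gives way in none, and the call is too close in 7; this pair was itself counted for the class.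

Looking ahead to the next pair of this class, the difference in the gas phase is kept as the estimate in the conductor-like model of acetonitrile, with 0.7 kcal/mol either way covering eight cases out of ten; in 107 of the 114 ranked pairs the lower member stays the same; a difference changes by 0.3 kcal/mol in the median, a reaction energy on its own shifts by 0.6 kcal/mol: at least twice as much; the accuracy of the continuum model is not what these counts test.

Carried over unchanged, this pair's difference would be off by 0.7 kcal/mol, within the 0.7 kcal/mol allowed; and the 3,5-difluorophenyl member keeps the lower reaction energy from the gas phase to the conductor-like model of acetonitrile.

How often such an estimate holds was counted on some computed cases of the class; for further cases it may hold less often.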